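`C[C:9]#[CH:1].C1CC([S:2][OH:3])C1`

Let us start with the bonds: C1-H3 and C9-S2 have to form and O3-H3 has to break, in `C[C:9]#[CH:1].C1CC([S:2][OH:3])C1>>C[C:9](=[CH2:1])[S@:2](C1CCC1)=[O:3]`. On the left, C1 and C9 are the two carbons of the triple bond, and C9 carries the methyl group. S2 carries the cyclobutane ring, a ring of four carbons, and that ring stays as drawn on the right. H3 starts on O3 and ends on C1, while S2 keeps O3 and takes on C9.

As drawn, from left to right, this step is a syn addition of a sulfenic acid to an alkyne over five centres, giving the vinyl sulfoxide.

Now we ask what "the barrier" of this saddle point actually is. Which kind of energy do we quote? Which zero do we count from? How far does each of those choices move the number?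

To put a first number on the board, what follows is electronic energy at ωB97M-V/def2-TZVP on geometries from B3LYP-D3(BJ)/def2-SVP in the gas phase, with each barrier counted from the separated molecules, wherever nothing else is named. The calculation gives the saddle point a barrier that comes to 13.6 kcal/mol above the separated molecules, in electronic energy at ωB97M-V/def2-TZVP//B3LYP-D3(BJ)/def2-SVP in the gas phase.

Let us go through the kinds of energy in turn. Zero-point energy brings us to a barrier that comes to 12.2 kcal/mol above the separated molecules, in electronic energy with zero-point energy at ωB97M-V/def2-TZVP//B3LYP-D3(BJ)/def2-SVP in the gas phase. Enthalpy gives a barrier that comes to 11.5 kcal/mol above the separated molecules, in enthalpy at ωB97M-V/def2-TZVP//B3LYP-D3(BJ)/def2-SVP in the gas phase. The next line on the board is a barrier that comes to 23.6 kcal/mol above the separated molecules, in free energy (harmonic, 1 atm) at ωB97M-V/def2-TZVP//B3LYP-D3(BJ)/def2-SVP in the gas phase.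

In the treatment of low modes after Grimme, each vibration's entropy lies between that of a harmonic oscillator and that of a free rotor, the softer the vibration the closer to the rotor, while zero-point energy and enthalpy stay harmonic. That treatment shows a barrier that comes to 24.0 kcal/mol above the separated molecules, in free energy (low modes after Grimme, 1 atm) at ωB97M-V/def2-TZVP//B3LYP-D3(BJ)/def2-SVP in the gas phase.

The standard state comes next. With harmonic modes we write a barrier that comes to 21.7 kcal/mol above the separated molecules, in free energy (harmonic, 1 M) at ωB97M-V/def2-TZVP//B3LYP-D3(BJ)/def2-SVP in the gas phase. With the low modes after Grimme we write a barrier that comes to 22.1 kcal/mol above the separated molecules, in free energy (low modes after Grimme, 1 M) at ωB97M-V/def2-TZVP//B3LYP-D3(BJ)/def2-SVP in the gas phase.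

Now the other question, the zero itself. Our second starting point is the complex of the two partners. The saddle point then has a barrier that comes to 20.1 kcal/mol above the complex of the two partners, in electronic energy at ωB97M-V/def2-TZVP//B3LYP-D3(BJ)/def2-SVP in the gas phase. Beside it we write a barrier that comes to 20.6 kcal/mol above the complex of the two partners, in free energy (harmonic, 1 M) at ωB97M-V/def2-TZVP//B3LYP-D3(BJ)/def2-SVP in the gas phase.

How far apart do the two zeros lie on the double-zeta basis? Counted from the complex of the two partners the barrier in electronic energy at B3LYP-D3(BJ)/def2-SVP in the gas phase is 8.8 kcal/mol higher than counted from the separated molecules. The depth of the complex is no sharp number here: in a double-zeta basis close partners borrow each other's basis functions, and that lowers both the complex and the transition state by a few kcal/mol against the separated molecules.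

Where does the step lead once the saddle point is passed? The step has a -18.2 kcal/mol reaction energy between the minima at the two ends of the path, in electronic energy at B3LYP-D3(BJ)/def2-SVP in the gas phase. The step shows a -24.4 kcal/mol reaction energy between the minima at the two ends of the path, in electronic energy at ωB97M-V/def2-TZVP//B3LYP-D3(BJ)/def2-SVP in the gas phase.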